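`C[N+:3]([B-:2](F)(F)[CH2:5][C:8](c1cc(F)cc(F)c1)=[CH2:7])=[CH2:9]`

C7-C9 is the bond to be made and C5-B2 the bond to be broken in `C[N+:3]([B-:2](F)(F)[CH2:5][C:8](c1cc(F)cc(F)c1)=[CH2:7])=[CH2:9]>>C[N:3]([B:2](F)F)[CH2:9][CH2:7][C:8](c1cc(F)cc(F)c1)=[CH2:5]`. As drawn, from left to right, this step is a transfer of the allyl group from boron to the imine carbon within the adduct of an allylborane with an imine, over a ring of six, giving an aminoborane. The reactant carries a formal positive charge on N3 and a formal negative charge on B2. N3 bears a methyl group and is joined to B2 by a single bond and to the methylene carbon C9 by a double bond. B2 has four neighbours: two fluorine atoms, N3 and the methylene carbon C5. C5 is joined to C8, which bears a phenyl ring with fluorine at both meta positions and holds the terminal methylene carbon C7 by a double bond. C7 and C9 are the two carbons joined in the product, where C7 is a methylene carbon between C9 and C8. C7-C8 drops to a single bond and C8-C5 rises to a double bond, leaving C5 as the terminal methylene carbon. N3-C9 drops to a single bond, and N3 then carries three single bonds, to the methyl carbon, to B2 and to C9. B2 in the product has three neighbours, two fluorine atoms and N3, and the product is neutral as drawn. The geometries are those optimised in the gas phase, and a solvent model enters by single-point energies on them; barriers are heights above the reactant at its lowest located minimum; every barrier here is an electronic energy at B3LYP-D3(BJ)/def2-SVP. The path computed for this step runs through the boat saddle point, though the chair is lower in energy. For this step a barrier of 12.7 kcal/mol in the gas phase stands beside one of 14.6 kcal/mol in a conductor-like polarizable continuum model of toluene: a change of +1.9 kcal/mol. In the class as counted, 192 steps, a median shift of +1.1 kcal/mol is found, and a span of +0.6 kcal/mol to +1.8 kcal/mol for eight of ten; this step is one of the counted; it lies above that span. When a further step of the class is taken up, the class's rule gives that step's barrier in the conductor-like model of toluene as the one in the gas phase plus 1.1 kcal/mol, in most cases within 0.7 kcal/mol, the farthest that the span runs from its median; the margin tells how well the one medium's barrier can stand in for the other's, nothing on the continuum model's accuracy; with 0.7 kcal/mol of margin on 1.1 kcal/mol, eight cases of ten share the sign of the shift, while its size runs from +0.6 kcal/mol to +1.8 kcal/mol: which way is settled, how far is not. Carried out on this step, the rule gives 12.7 kcal/mol plus 1.1 kcal/mol, that is 13.8 kcal/mol; the barrier computed in the conductor-like model of toluene is 14.6 kcal/mol, and that leaves 0.8 kcal/mol, outside the margin; without the 1.1 kcal/mol of the rule the gap is 1.9 kcal/mol.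

How often such an estimate holds was counted on some computed cases of the class; for further cases it may hold less often.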